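`c1ccc(-[n:6]2[n:7][n:8][c:9](-c3ccoc3)[n:2]2)cc1`

Look at the ring in front of you and ask what sits on it. A phenyl group sits on N6, and a furan ring, joined through its third position, sits on C9. N7 and N8 carry no substituent, and N2 stands between C9 and N6. Count the ring atoms: N6, N7, N8, C9 and N2, five in all. Here is the step as drawn: `c1ccc(-[n:6]2[n:7][n:8][c:9](-c3ccoc3)[n:2]2)cc1>>c1ccc([N-:6][N+:2]#[C:9]c2ccoc2)cc1.[N:7]#[N:8]`.

As drawn, from left to right, this step is a loss of dinitrogen from a 2,5-disubstituted tetrazole to a nitrile imine.

What has to change? Two bonds break, C9-N8 and N6-N7, and N7 and N8 leave as dinitrogen. In the open chain that remains, C9-N2 is drawn as a triple bond, N2 carries a formal positive charge and N6 a formal negative one. The phenyl group stays on N6 and the furan ring stays on C9.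

That leaves you two open questions. How high is the barrier to this step? And how far does that number differ from one level of theory to another?

You need the convention before any energy. The level is B3LYP-D3(BJ)/def2-SVP in the gas phase and the energies are given in electronic energy, unless something else is named; a barrier is counted from the reactant at its lowest located minimum. The saddle point and the minima on both sides were optimised at B3LYP-D3(BJ)/def2-SVP, and every other level you meet here is a single point on those geometries.

So what does the geometry's own level give? The calculation finds a barrier of 39.0 kcal/mol in electronic energy above the reactant at its lowest located minimum at B3LYP-D3(BJ)/def2-SVP in the gas phase. For the two sides of the step, you have a reaction energy in electronic energy between the separate, relaxed molecules of the two sides at B3LYP-D3(BJ)/def2-SVP in the gas phase that comes to 21.2 kcal/mol.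

Now keep the basis set and take the second functional. On the same geometries, the step has a barrier of 47.7 kcal/mol in electronic energy above the reactant at its lowest located minimum at PBE0-D3(BJ)/def2-SVP//B3LYP-D3(BJ)/def2-SVP in the gas phase. Beside it stands a reaction energy in electronic energy between the separate, relaxed molecules of the two sides at PBE0-D3(BJ)/def2-SVP//B3LYP-D3(BJ)/def2-SVP in the gas phase that comes to 31.0 kcal/mol. How far is that barrier from your starting number? Going from B3LYP-D3(BJ)/def2-SVP to PBE0-D3(BJ)/def2-SVP//B3LYP-D3(BJ)/def2-SVP, in electronic energy in the gas phase, raises the barrier, counted from the reactant at its lowest located minimum, by 8.7 kcal/mol.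

Next, keep that functional and change the basis set. This single point yields a barrier of 45.3 kcal/mol in electronic energy above the reactant at its lowest located minimum at PBE0-D3(BJ)/def2-TZVP//B3LYP-D3(BJ)/def2-SVP in the gas phase. With it comes a reaction energy in electronic energy between the separate, relaxed molecules of the two sides at PBE0-D3(BJ)/def2-TZVP//B3LYP-D3(BJ)/def2-SVP in the gas phase that comes to 26.1 kcal/mol. And the distance from your starting number? Going from B3LYP-D3(BJ)/def2-SVP to PBE0-D3(BJ)/def2-TZVP//B3LYP-D3(BJ)/def2-SVP, in electronic energy in the gas phase, raises the barrier, counted from the reactant at its lowest located minimum, by 6.3 kcal/mol. Outside that comparison, ωB97M-V/def2-TZVP, which benchmarks usually find more accurate, gives this step a reaction energy of +22.2 kcal/mol on the same geometries.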